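`O=S(=O)(c1ccccc1)[CH:6]=[N+:1]=[N-:5].CS[CH:8]=[CH2:2]`

Five atoms make up the ring in which the bonds change: C6, N1 and N5 from the diazo compound, C8 and C2 from the alkene. The reaction as drawn is `O=S(=O)(c1ccccc1)[CH:6]=[N+:1]=[N-:5].CS[CH:8]=[CH2:2]>>CS[C@H:8]1[C@@H:6](S(=O)(=O)c2ccccc2)[N:1]=[N:5][CH2:2]1`. As drawn, from left to right, this step is a 1,3-dipolar cycloaddition of a diazo compound to an alkene.

In the diazo compound, `[N-:5]=[N+:1]=[CH:6]S(=O)(=O)c1ccccc1`, C6 carries one hydrogen and a sulfonyl group with a phenyl ring on its sulfur. N1 is the middle nitrogen of the chain, with the formal plus charge, and N5 is the end nitrogen, with the formal minus charge. In the alkene, `[CH2:2]=[CH:8]SC`, C8 carries one hydrogen and a sulfur with a methyl group on it, and C2 is the bare methylene end.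

Now the product, `CS[C@@H:8]1[CH2:2][N:5]=[N:1][C@@H:6]1S(=O)(=O)c1ccccc1`, a ring of five atoms. Two bonds form, C6-C8 and N5-C2. Each new bond joins an end of the diazo chain to an alkene carbon: C6 to C8, N5 to C2. C6-N1 drops to a single bond, and C8-C2 drops to a single bond as well. The formal charges on N1 and N5 are gone in the product as drawn. The sulfonyl group stands on C6 and the sulfur with its methyl group on C8, and those two ring carbons are neighbours. C2 is the ring's methylene, bonded to N5. Both C6 and C8 are stereocentres in the product as drawn.

Now for numbers. Unless something else is named, an energy here is an electronic energy at B3LYP-D3(BJ)/def2-SVP in the gas phase, and a barrier is counted from the complex of the two partners. By bond order is meant the Wiberg bond order in the IAO basis.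

How long are C6-C8 and N5-C2 near the start of the stretch in which they change? 3% into the stretch of the path in which the bonds change, the electronic energy at B3LYP-D3(BJ)/def2-SVP in the gas phase stands at 14.2 kcal/mol above the complex of the two partners; C6-C8 is 2.71 Å long (bond order 0.06), N5-C2 is 2.54 Å long (0.06).

Where on the path does the transition state lie? The transition state comes at 41% of the stretch of the path in which the bonds change. How far have the bond changes come at that point? Judged by how far the bond changes have come at the transition state, 36% on average (under 40% early, over 60% late), the transition state is early; the per cent of the stretch says where it lies on the way, which is another measure.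

How high is the barrier? In the calculation, the climb comes out as a barrier in electronic energy above the complex of the two partners at B3LYP-D3(BJ)/def2-SVP in the gas phase that comes to 24.4 kcal/mol. Right beside it stands a barrier in electronic energy above the complex of the two partners at ωB97M-V/def2-TZVP//B3LYP-D3(BJ)/def2-SVP in the gas phase that comes to 29.8 kcal/mol. Along the path the bonds change in one stage.

And how long are C6-C8 and N5-C2 at the close of that stretch? 99% into the stretch of the path in which the bonds change, the electronic energy at B3LYP-D3(BJ)/def2-SVP in the gas phase stands at 10.8 kcal/mol below the complex of the two partners; C6-C8 is 1.72 Å long (bond order 0.90), N5-C2 is 1.54 Å long (0.96). At 99% of that stretch the path is not yet at its end: the energy there lies 11.4 kcal/mol above the minimum at the product end of the path. The calculation gives a reaction energy in electronic energy between the minima at the two ends of the path at B3LYP-D3(BJ)/def2-SVP in the gas phase that comes to -22.2 kcal/mol.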